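Start with what sits at the reacting atoms in `C[SiH:7](C)[CH2:4][C:1](c1ccc(Br)cc1)=[O:6]>>C[SiH:7](C)[O:6][C:1](c1ccc(Br)cc1)=[CH2:4]`. On the left, C1 is a ketone carbon: it is double-bonded to O6 and carries a benzene ring on one side and the methylene carbon C4 on the other. That ring has six carbons, with a bromine para to the point of attachment. C4 bears two hydrogens and links C1 to Si7. Si7 carries two methyl groups and one hydrogen, so with C4 it has three groups on the left-hand side as I read the atoms off, plus a fourth bond for that hydrogen's neighbour count: four neighbours in all.

As drawn, from left to right, this step is a 1,3-shift of a silyl group from carbon to oxygen.

The reacting chain reads Si7, C4, C1, O6, four atoms in a row, with the silicon at one end and the oxygen at the other. The two ends share no bond in the reactant. Si7-O6 forms. Si7-C4 breaks. C4-C1 rises to a double bond, and C1-O6 drops to a single bond.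

What is new in the product `[CH2:4]=[C:1]([O:6][SiH:7](C)C)c1ccc(Br)cc1`: O6 now bears Si7 and C1, each by a single bond, and C4 is a terminal methylene joined to C1 by its double bond. C1 bears the ring, O6 and C4. Si7 keeps both methyl groups and its hydrogen, and has O6 as its fourth neighbour in place of C4. The hydrogens stay on their atoms, so each side has the same atoms in a different connection, one molecule on the left and one on the right. The bromine and the six ring carbons stay as drawn on both sides.

B3LYP-D3(BJ)/def2-SVP, gas phase, for energies, geometries and harmonic frequencies alike; in this class one molecule passes through the saddle point, and both barriers count from the reactant at its lowest located minimum. Zero-point energy is what a molecule's vibrations keep at absolute zero; a barrier takes in its change from starting point to saddle point. A correction of -1.0 kcal/mol leads from 33.3 kcal/mol in electronic energy to 32.3 kcal/mol with zero-point energy. 135 reactions counted for the class: a median correction of -1.0 kcal/mol, four in five between -1.2 kcal/mol and -0.8 kcal/mol. Among these reactions a correction of -1.0 kcal/mol brought the electronic barrier to the one with zero-point energy, within a margin of 0.2 kcal/mol, in at least four cases in five. For this reaction the median correction gives 32.3 kcal/mol, the computed barrier 32.3 kcal/mol: a gap of 0.0 kcal/mol, inside the margin.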